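Start with the amino compound, `C=[C:8](C)[CH2:2][CH:1](N)[CH:3]=O`. C1 bears the amino group and the aldehyde carbon C3. C2, a methylene, links C1 to C8, the substituted end of the alkene. The hydroxy compound, `C=[C:8](C)[CH2:2][CH:1](O)[CH:3]=O`, has the same skeleton with a hydroxy group on C1. The amino step as drawn is `C=[C:8](C)[CH2:2][CH:1](N)[CH:3]=O>>N[CH:1]=[CH2:2].C=[C:8](C)[CH:3]=O`, and the hydroxy step gives `[CH2:2]=[CH:1]O` and the same aldehyde, `C=[C:8](C)[CH:3]=O`. C8-C3 forms, while C1-C3 and C2-C8 break, and C1-C2 rises to a double bond. The reacting atoms form a ring of four atoms at the transition state. The one change, amino against hydroxy, sits directly on C1, a reacting atom.

From the structures the forecaster reasoned that electrons would flow from the heteroatom on C1 through C2 and the breaking C2-C8 bond into the new C8-C3 bond. The forecaster pictured positive charge building up on C1 at the transition state. That charge would need the lone pair of the heteroatom for support. The forecaster argued that nitrogen would be the stronger lone-pair donor toward C1. The forecaster thought the amino product would be at least as well stabilised as the hydroxy product. The forecaster concluded that the amino member would have the lower barrier, and that a gap of a definite size would separate the two.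

The level is ωB97M-V/def2-TZVP//B3LYP-D3(BJ)/def2-SVP in the gas phase and the energies are given in electronic energy, unless something else is named; a barrier is counted from the minimum at the reactant end of the path. The blind forecast that the amino member would have the lower barrier does not hold: the barrier in electronic energy above the minimum at the reactant end of the path at ωB97M-V/def2-TZVP//B3LYP-D3(BJ)/def2-SVP in the gas phase for the amino member, 88.6 kcal/mol, is higher than that for the hydroxy member, 84.5 kcal/mol. On the size of the gap, the blind forecast of 6.0 kcal/mol for the gap by which the amino member would lie below the other, both barriers taken in electronic energy above the minimum at the reactant end of the path at ωB97M-V/def2-TZVP//B3LYP-D3(BJ)/def2-SVP in the gas phase, came out 10.1 kcal/mol too large. Put as one difference, the barrier in electronic energy above the minimum at the reactant end of the path at ωB97M-V/def2-TZVP//B3LYP-D3(BJ)/def2-SVP in the gas phase of the hydroxy member lies 4.1 kcal/mol below that of the amino member.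

The method used for the geometries has its own pair of barriers. The amino member shows a barrier of 83.8 kcal/mol in electronic energy above the minimum at the reactant end of the path at B3LYP-D3(BJ)/def2-SVP in the gas phase for the amino member. The hydroxy member shows a barrier of 79.8 kcal/mol in electronic energy above the minimum at the reactant end of the path at B3LYP-D3(BJ)/def2-SVP in the gas phase for the hydroxy member.

Now the two transition states, one bond at a time. By bond order is meant the Wiberg bond order in the IAO basis, by charge the IAO charge, at B3LYP-D3(BJ)/def2-SVP. C1 carries the changed group, and C1-C3 is the bond that breaks there. The two members are about the same in the share of its change in bond order that C1-C3 has made, the charge on C2 and the charge on C8, all at the transition state. At C1 itself, the charge on C1 at the transition state of the amino member, -0.06 e, is more negative than that at the transition state of the hydroxy member, 0.05 e. At the moving carbon C3, the charge on C3 at the transition state of the hydroxy member, 0.16 e, is more negative than that at the transition state of the amino member, 0.19 e.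

The new bond comes next. The share of its change in bond order that C8-C3 has made at the transition state of the hydroxy member, 75%, is larger than that at the transition state of the amino member, 65%. Then comes the other breaking bond. The share of its change in bond order that C2-C8 has made at the transition state of the amino member, 58%, is larger than that at the transition state of the hydroxy member, 50%.

Each member has its own order among these bonds. At the transition state of the amino member, C8-C3 is further along than C1-C3, and at the transition state of the amino member, C1-C3 is less advanced than C2-C8. At the transition state of the hydroxy member, C2-C8 is less advanced than C8-C3, and C2-C8 is further along than C1-C3 at the transition state of the hydroxy member. Along the path, the transition state is central in both members. At the end of the step, the reaction energy in electronic energy between the minima at the two ends of the path at ωB97M-V/def2-TZVP//B3LYP-D3(BJ)/def2-SVP in the gas phase for the hydroxy member, 15.7 kcal/mol, is higher than that for the amino member, 11.8 kcal/mol.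

Does the progress of C8-C3 go along with the barrier in this pair?

In this pair the lower barrier in electronic energy above the minimum at the reactant end of the path at ωB97M-V/def2-TZVP//B3LYP-D3(BJ)/def2-SVP in the gas phase goes with the larger share of its change in bond order that C8-C3 has made at the transition state.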